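The reactant `[H]/N=[C:7](\N)[C:4](=C)/[CH:5]=[CH:2]\[CH3:6]` is a branched diene. C4 carries three things: a terminal methylene group, the amidine carbon C7 and the chain that continues through C5. C7 itself bears an imine nitrogen and an amino group. At the other end of the chain, C5 is joined by a double bond to C2, and C2 carries the methyl carbon C6, one of whose hydrogens is H6. As drawn, C6 and C4 stand on the same side of that double bond. The products are `C=[C:4]=[CH:5][CH:2]=[CH2:6]` and `[H]/N=[CH:7]\N`. To get from one side to the other, C7-H6 forms, while C6-H6 breaks and C7-C4 breaks. In the drawn structures C6-C2 rises to a double bond, C5-C2 drops to a single bond and C4-C5 rises to a double bond. C4 keeps its methylene group, so it ends as the middle carbon of two cumulated double bonds. The reacting atoms C7, C4, C5, C2, C6 and H6 form a ring of six atoms at the transition state.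

From the structures alone, the forecaster reasoned that the methyl hydrogen could reach C7 across the diene. It expected the hydrogen transfer and the cleavage to pass through a single transition state with no intermediate. The forecaster argued that the cumulated product should make the step costly in energy, and that this should push the transition state toward the product side. Within the single passage it expected the light hydrogen to start moving toward C7 while the carbon-carbon bond was still only lengthened, so that C7-H6 would change before C7-C4. The forecaster judged that the amidine carbon would take up a hydrogen fairly readily, and it guessed its barrier with that help in mind.

Two conventions are needed for following the path: energies are given in electronic energy at B3LYP-D3(BJ)/def2-SVP in the gas phase, unless something else is named, and a barrier is counted from the minimum at the reactant end of the path, and the charges are IAO charges and the bond orders are of Wiberg's kind, in the IAO basis. The place to look at the reactant end is the gap between H6 and C7, set against the two bonds that must go: at 1% of the stretch of the path in which the bonds change the electronic energy at B3LYP-D3(BJ)/def2-SVP in the gas phase is 24.7 kcal/mol above the minimum at the reactant end of the path, with C7-H6 at 2.01 Å (bond order 0.03), C6-H6 at 1.10 Å (0.91), C7-C4 at 1.71 Å (0.89). On the shape of the path, the blind forecast that the path would run in one stage holds: along the path the bonds change in one stage.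

Next comes the top of the profile. The calculation finds a 75.8 kcal/mol barrier in electronic energy above the minimum at the reactant end of the path at B3LYP-D3(BJ)/def2-SVP in the gas phase. A single-point energy on the same geometry gives an 81.4 kcal/mol barrier in electronic energy above the minimum at the reactant end of the path at ωB97M-V/def2-TZVP//B3LYP-D3(BJ)/def2-SVP in the gas phase. The blind forecast of 45.0 kcal/mol for the barrier in electronic energy above the minimum at the reactant end of the path at B3LYP-D3(BJ)/def2-SVP in the gas phase was 30.8 kcal/mol too low. As to where this saddle point sits, the blind forecast that the transition state would be late holds: judged by how far the bond changes have come, the transition state is late.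

Beyond the top, what remains to be inspected is how H6 stands between its two carbons and how wide the gap between C7 and C4 has become: at 75% of the stretch of the path in which the bonds change the electronic energy at B3LYP-D3(BJ)/def2-SVP in the gas phase is 65.5 kcal/mol above the minimum at the reactant end of the path, with C7-H6 at 1.10 Å (bond order 0.81), C6-H6 at 1.77 Å (0.09), C7-C4 at 2.27 Å (0.13). Concerning the sequence of the bond changes, the blind forecast that C7-H6 would change before C7-C4 along the path stays open: the calculation does not settle it.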